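The bonds to make and break can be read off `C[C:4](=O)[N:3](C)/[C:1](C)=[N:9]/c1ccccc1>>C[C:4](=O)[N:9](c1ccccc1)/[C:1](C)=[N:3]/C`: C4-N9 forms and C4-N3 breaks. The step drawn here, read from left to right, is a 1,3-shift of an acyl group between the two nitrogens of an amidine.

The reactant is a neutral molecule built around C1, a carbon that bears a methyl group and stands between two nitrogens. N9 is tied to C1 by the double bond and carries a phenyl ring. N3 is tied to C1 by a single bond and carries two groups of its own, a methyl group and an acetyl group. That acetyl group is the part that changes place. Its carbonyl carbon is C4, which bears an oxygen by a double bond and a methyl group, and its one link to nitrogen runs to N3. On the other side of C1, N9 has no acyl group as drawn. The four atoms at work are C4, N3, C1 and N9; the carbonyl oxygen, the three methyl groups and the phenyl ring keep their partners on both sides of the arrow. The carbon-nitrogen double bond changes place as well. N3-C1 rises to a double bond. C1-N9 drops to a single bond. No hydrogen moves, and reactant and product are isomers. New in the product is the link from N9 to the acetyl carbon: N9 now bears the acetyl group, the phenyl ring and C1, while N3 bears its methyl group and the double bond to C1.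

On geometries from B3LYP-D3(BJ)/def2-SVP throughout: electronic energies in the gas phase, with barriers from the reactant at its lowest located minimum. -0.7 kcal/mol: by so much this step's barrier moves from B3LYP-D3(BJ)/def2-SVP, 31.6 kcal/mol, to B3LYP-D3(BJ)/def2-TZVP, 30.9 kcal/mol. Among the 51 steps of its class computed alike the median move is +0.2 kcal/mol; between -0.3 kcal/mol and +1.0 kcal/mol lie eight of ten: this step lies under the lower end of that span. The class's median move, +0.2 kcal/mol, is small: what counts on a next step of this class computed alike is the allowance: the barrier at B3LYP-D3(BJ)/def2-SVP with the median added came within 0.8 kcal/mol of the barrier at B3LYP-D3(BJ)/def2-TZVP in eight of ten or more of these steps. For this step the sum is 31.8 kcal/mol and the barrier at B3LYP-D3(BJ)/def2-TZVP 30.9 kcal/mol: 0.9 kcal/mol apart, outside the allowance; without the median added the miss is 0.7 kcal/mol; this step is itself among the 51 steps counted.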